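Before any number, what do the structures show? The nitrone `C/[N+:8]([O-:7])=[CH:2]/c1ccc(F)cc1` carries a methyl group on N8 and a fluorophenyl ring on C2. Its partner is `C[C:3]#[C:1]C(F)(F)F` in the trifluoromethyl member and `CS[C:1]#[C:3]C` in the methylthio member. In both alkynes C3 carries a methyl group and C1 carries the group that varies. Two bonds form, C2-C3 and O7-C1, and the trifluoromethyl member ends in `CC1=C(C(F)(F)F)ON(C)[C@H]1c1ccc(F)cc1`, which has a ring of five atoms. The change therefore sits directly on an atom that gains a bond.

What might such a change do? The forecaster reasoned that the barrier would depend on how well the alkyne accepts electron density from the nitrone. It reasoned that the trifluoromethyl group would pull the alkyne pi system down in energy and, probably mistakenly, that both forming bonds would be electronically matched (that group tends to make C3 the electrophilic carbon, yet the nucleophilic O7 bonds to C1). The sulfur lone pair of the methylthio group should donate into the pi system, and that alkyne should be the poorer acceptor. The forecaster expected the trifluoromethyl member to have the lower barrier, and it guessed a figure for the gap between the two.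

Energies are given in electronic energy at ωB97M-V/def2-TZVP//B3LYP-D3(BJ)/def2-SVP in the gas phase and a barrier is counted from the separated molecules, unless something else is named. On the order of the two barriers, the blind forecast that the trifluoromethyl member would have the lower barrier holds: the barrier in electronic energy above the separated molecules at ωB97M-V/def2-TZVP//B3LYP-D3(BJ)/def2-SVP in the gas phase for the methylthio member, 15.9 kcal/mol, is higher than that for the trifluoromethyl member, 13.4 kcal/mol. The blind forecast of 3.5 kcal/mol for the gap by which the trifluoromethyl member would lie below the other, both barriers taken in electronic energy above the separated molecules at ωB97M-V/def2-TZVP//B3LYP-D3(BJ)/def2-SVP in the gas phase, came out 1.0 kcal/mol too large, which counts as a hit. In the calculation, with the group on C1 exchanged, the barrier in electronic energy above the separated molecules at ωB97M-V/def2-TZVP//B3LYP-D3(BJ)/def2-SVP in the gas phase of the methylthio member lies 2.5 kcal/mol above that of the trifluoromethyl member.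

A gap between two barriers says nothing yet about the transition states. What has to be known next is how far each new bond has come. Bond orders are Wiberg bond orders in the IAO basis, at B3LYP-D3(BJ)/def2-SVP. The bond to question now is O7-C1, which closes on the carbon that bears the varied group. How far has it come in each member? The share of its change in bond order that O7-C1 has made at the transition state of the trifluoromethyl member, 34%, is larger than that at the transition state of the methylthio member, 27%.

The other forming bond, C2-C3, closes on the carbon that bears the methyl group in both members. What of its share, and of the mean over both forming bonds? The two members are about the same in the mean share of their change in bond order that the two forming bonds have made and the share of its change in bond order that C2-C3 has made, all at the transition state. How evenly do the two forming bonds change? The synchronicity at the transition state of the trifluoromethyl member, 0.99, is larger than that at the transition state of the methylthio member, 0.84.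

Where do the transition states stand on the path? The transition state is early in both members. And where does the step end? The reaction energy in electronic energy between the separate, relaxed molecules of the two sides at ωB97M-V/def2-TZVP//B3LYP-D3(BJ)/def2-SVP in the gas phase for the trifluoromethyl member, -46.3 kcal/mol, and that for the methylthio member, -46.2 kcal/mol, are about the same.

One question remains: how do the two barriers stand at the level of the geometries? The barrier in electronic energy above the separated molecules at B3LYP-D3(BJ)/def2-SVP in the gas phase for the trifluoromethyl member, 9.2 kcal/mol, is lower than that for the methylthio member, 10.4 kcal/mol.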